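The ring of atoms in which the bonds change has to be read off the reaction as drawn: `COC(=O)[C:4](C(C)=O)=[N+:7]=[N-:2].COC(=O)OC[C:8]#[CH:6]>>COC(=O)OC[C:8]1=[CH:6][N:2]=[N:7][C@@:4]1(C(C)=O)C(=O)OC`. At the saddle point the reacting atoms form a ring of five atoms: C4, N7, N2, C6 and C8. As drawn, from left to right, this step is a 1,3-dipolar cycloaddition of a diazo compound to an alkyne.

What can the structures tell a sceptic before any energy is quoted? C4 carries the ester group and the acetyl group and is joined to N7, and N2 stands at the end of the diazo unit. In the alkyne, C6 is the terminal carbon, and C8 carries the methylene group with the carbonate. C4-C8 and N2-C6 are the two new bonds. C4-N7 drops to a single bond, and C8-C6 is a double bond in the product.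

Where do the structures behind any energy come from? The saddle point and the minima on both sides were optimised at B3LYP-D3(BJ)/def2-SVP, and every other level here is a single point on those structures. Two things remain open. How far does the barrier differ from level to level, and what becomes of the reaction energy?

The setting, unless another is named: electronic energy, B3LYP-D3(BJ)/def2-SVP, the gas phase, with a barrier measured from the separated molecules.

What does a change of basis set alone do to the barrier? From B3LYP-D3(BJ)/def2-SVP to B3LYP-D3(BJ)/def2-TZVP//B3LYP-D3(BJ)/def2-SVP the barrier, counted from the separated molecules, rises by 6.1 kcal/mol; both barriers are in electronic energy in the gas phase. And a different functional on that basis set? From B3LYP-D3(BJ)/def2-SVP to PBE0-D3(BJ)/def2-TZVP//B3LYP-D3(BJ)/def2-SVP the barrier, counted from the separated molecules, rises by 5.1 kcal/mol; both barriers are in electronic energy in the gas phase. And a third functional there? From B3LYP-D3(BJ)/def2-SVP to ωB97M-V/def2-TZVP//B3LYP-D3(BJ)/def2-SVP the barrier, counted from the separated molecules, rises by 7.8 kcal/mol; both barriers are in electronic energy in the gas phase. And the last level, with a basis set of its own? From B3LYP-D3(BJ)/def2-SVP to ωB97X-D/6-311+G(d,p)//B3LYP-D3(BJ)/def2-SVP the barrier, counted from the separated molecules, rises by 8.7 kcal/mol; both barriers are in electronic energy in the gas phase.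

A shift still leaves the height itself unstated. How high, then, is each barrier? One set of structures, the saddle point and the minima on both sides as optimised at B3LYP-D3(BJ)/def2-SVP, gives a barrier in electronic energy above the separated molecules in the gas phase of 15.0 kcal/mol at B3LYP-D3(BJ)/def2-SVP, 21.1 kcal/mol at B3LYP-D3(BJ)/def2-TZVP, 20.1 kcal/mol at PBE0-D3(BJ)/def2-TZVP, 22.8 kcal/mol at ωB97M-V/def2-TZVP and 23.7 kcal/mol at ωB97X-D/6-311+G(d,p).

What separates the two ends of the step, the reactants and the product? The calculation gives a reaction energy of -44.8 kcal/mol at B3LYP-D3(BJ)/def2-SVP in the gas phase, in electronic energy, between the separate, relaxed molecules of the two sides. Beside it stands a reaction energy of -36.0 kcal/mol at B3LYP-D3(BJ)/def2-TZVP//B3LYP-D3(BJ)/def2-SVP in the gas phase, in electronic energy, between the separate, relaxed molecules of the two sides. Next comes a reaction energy of -45.7 kcal/mol at PBE0-D3(BJ)/def2-TZVP//B3LYP-D3(BJ)/def2-SVP in the gas phase, in electronic energy, between the separate, relaxed molecules of the two sides. Then there is a reaction energy of -44.5 kcal/mol at ωB97M-V/def2-TZVP//B3LYP-D3(BJ)/def2-SVP in the gas phase, in electronic energy, between the separate, relaxed molecules of the two sides. The last entry is a reaction energy of -44.3 kcal/mol at ωB97X-D/6-311+G(d,p)//B3LYP-D3(BJ)/def2-SVP in the gas phase, in electronic energy, between the separate, relaxed molecules of the two sides.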